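The one change: the aldehyde `O=CCF` is swapped for `CN(C)C(=O)CC=O`, fluoro out, dimethylcarbamoyl in. Both aldehydes meet the same diene, `[CH2:5]=[C:7](C)[C:8](=[CH2:9])F`, whose own fluorine on C8 and methyl on C7 stay put. Drawn out with labels, the fluoro member is `C[C:7](=[CH2:5])[C:8](F)=[CH2:9].FC[CH:3]=[O:2]>>C[C:7]1=[C:8](F)[CH2:9][C@H:3](CF)[O:2][CH2:5]1` and the dimethylcarbamoyl member is `C[C:7](=[CH2:5])[C:8](F)=[CH2:9].CN(C)C(=O)C[CH:3]=[O:2]>>CN(C)C(=O)C[C@@H:3]1[CH2:9][C:8](F)=[C:7](C)[CH2:5][O:2]1`. Reading those: two bonds form, C9-C3 and C5-O2, and a six-membered ring closes through C3, O2, C5, C7, C8 and C9. C3-O2 drops to a single bond. C8-C7 rises to a double bond, and C9-C8 and C7-C5 drop to single bonds.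

Where does the varied group sit? On the carbon bonded to C3. That carbon forms and breaks nothing itself, but C3 next door is an atom that gains a bond, and in the product it is the ring atom holding the side chain.

Open questions for later me. How high is the barrier in each member, and which way does it go with the swap? At the transition state, what becomes of C9-C3, the bond at the neighbouring atom? And of C5-O2, further from the group? Where does each step end?

Barrier to begin with. What follows is electronic energy at ωB97M-V/def2-TZVP on geometries from B3LYP-D3(BJ)/def2-SVP in the gas phase, with each barrier counted from the separated molecules, wherever nothing else is named. From the fluoro member to the dimethylcarbamoyl member the barrier in electronic energy above the separated molecules at ωB97M-V/def2-TZVP//B3LYP-D3(BJ)/def2-SVP in the gas phase goes down by 1.1 kcal/mol, from 23.1 kcal/mol to 22.0 kcal/mol.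

Now the transition states, each with the reacting atoms in a ring of six, exo in both members. Bond orders are Wiberg bond orders in the IAO basis, at B3LYP-D3(BJ)/def2-SVP. Start with C9-C3, the bond at C3, and hold it against C5-O2. At the transition state of the fluoro member, C9-C3 is further along than C5-O2. At the transition state of the dimethylcarbamoyl member, C9-C3 is further along than C5-O2. Side by side, the two members are about the same in the C9-C3 distance, the C5-O2 distance, the mean share of their change in bond order that the two forming bonds have made and the synchronicity, all at the transition state.

Where on the path does the saddle point stand? The transition state is central in both members.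

Then the end of the step, with the ring closed in each member. The reaction energy in electronic energy between the separate, relaxed molecules of the two sides at ωB97M-V/def2-TZVP//B3LYP-D3(BJ)/def2-SVP in the gas phase for the fluoro member, -30.3 kcal/mol, and that for the dimethylcarbamoyl member, -29.5 kcal/mol, are about the same.

Back to the barriers for a last look: the barrier in electronic energy above the separated molecules at B3LYP-D3(BJ)/def2-SVP in the gas phase for the fluoro member, 16.9 kcal/mol, is higher than that for the dimethylcarbamoyl member, 15.3 kcal/mol.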